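`C=C/[CH:6]=[C:3](c1ccc(C#N)cc1)\[CH:7]=[CH:5]/[CH3:1]>>C=C[CH2:6]/[C:3](c1ccc(C#N)cc1)=[CH:7]\[CH:5]=[CH2:1]`

`C=C/[CH:6]=[C:3](CC)\[CH:7]=[CH:5]/[CH3:1]>>C=C[CH2:6]/[C:3](CC)=[CH:7]\[CH:5]=[CH2:1]`

Taken from left to right as drawn, the one reaction is a [1,5]-sigmatropic hydrogen shift and so is the other.

The single change between the two structures is the group on C3: the 4-cyanophenyl member carries a 4-cyanophenyl group there, bonded through a ring carbon with the cyano group in the para position of that ring, and the ethyl member carries an ethyl group, bonded through its methylene carbon. The left-hand side of each member is an open-chain triene. Its C1 is a methyl carbon bearing H1 and bonded to C5, C5-C7 is a double bond, C7-C3 a single bond, and C3-C6 a double bond. The right-hand side of each member is an isomer of that triene, with the former H1 on C6, which is now a methylene carbon, and with C1 as a methylene end. For both members the atom labels and the bond changes are the same. H1-C6 is the new bond, and H1-C1 is lost. C1-C5 rises to a double bond, and C7-C3 rises to a double bond. C5-C7 drops to a single bond, and C3-C6 drops to a single bond. On both sides the changed group stands directly on C3, an atom whose bonds change. On the left-hand side C3 is the substituted end of the double bond to C6; on the right-hand side it is the substituted end of the double bond to C7. C3 is next to C6, the carbon that bears H1 on the right-hand side. Two atoms, C7 and C5, separate C3 from C1.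

The level B3LYP-D3(BJ)/def2-SVP and electronic energy are common to the four reaction energies; a reaction energy is, for both members, the difference between the reactant and the product, each at its lowest located minimum, left-hand side subtracted from right-hand side; which member has the lower, that is the more negative, reaction energy is said only for differences above 1.0 kcal/mol; in the solvent model no structure is relaxed again: reactants and products stand as optimised in the gas phase.

In the gas phase the reaction energy of the 4-cyanophenyl member is 5.7 kcal/mol and that of the ethyl member 4.3 kcal/mol, so that the ethyl member lies 1.4 kcal/mol lower.

Taken in a conductor-like polarizable continuum model of toluene, the reaction energy is 5.2 kcal/mol in the 4-cyanophenyl member's case and 4.1 kcal/mol in the ethyl member's, so that the ethyl member lies 1.1 kcal/mol lower.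

The difference, the ethyl member's reaction energy less the 4-cyanophenyl member's, is itself a reaction energy: that of a formal exchange, the ethyl member's reaction run forwards and the 4-cyanophenyl member's run backwards.

As the medium changes, the 4-cyanophenyl member's reaction energy shifts by -0.5 kcal/mol, the ethyl member's by -0.2 kcal/mol; the difference reads -1.4 kcal/mol in the gas phase and -1.1 kcal/mol in the conductor-like model of toluene and so changes by 0.3 kcal/mol.

The count for this class covers 146 pairs built from 105 reactions: this change of medium shifts a reaction energy by 0.2 kcal/mol and the difference within a pair by 0.2 kcal/mol, median sizes; in eight pairs out of ten the difference changes by at most 0.4 kcal/mol; a lower member is named in the gas phase in 81 pairs; in the conductor-like model of toluene that member stays lower in 71, gives way in none, and the call is too close in 10; this pair is part of that count.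

If the pair is a new one of this class, take the difference in the conductor-like model of toluene to be its value in the gas phase: within 0.4 kcal/mol of that value eight times out of ten; the lower member stays the lower in 71 of 81 pairs that can be ranked; here the difference is no steadier than a single reaction energy, whose median shift is 0.2 kcal/mol against 0.2 kcal/mol; the accuracy of the continuum model is not what these counts test.

This pair's own difference changes by 0.3 kcal/mol between the two settings, within the rule's 0.4 kcal/mol; the ranking is the same both times: the ethyl member lies lower in the gas phase and in the conductor-like model of toluene.

How often such an estimate holds was counted on some computed cases of the class; for further cases it may hold less often.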